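`C[C:2]#[C:8][C@@H:6](C=O)[O:4][S:1]C`

Start with the ring of five reacting atoms at the saddle point of this step, S1, O4, C6, C8 and C2, and keep the drawing in front of you: `C[C:2]#[C:8][C@@H:6](C=O)[O:4][S:1]C>>C[C:2](=[C:8]=[CH:6]C=O)[S@:1](C)=[O:4]`. As drawn, from left to right, this step is a [2,3]-sigmatropic rearrangement of a propargylic sulfenate to an allenyl sulfoxide.

What can you read off the structures? On the left, O4 is bonded to S1 and to C6, and C8 links C6 to the triple bond C2-C8. On the right, S1 is bonded to C2 and holds O4 by a double bond. So C2-S1 is the new bond, and C6-O4 breaks. C8-C6 rises to a double bond, O4-S1 rises to a double bond, and C2-C8, triple on the left, is double on the right. The shape at the saddle point is s-cis: the non-reacting carbonyl group on C6 has its oxygen on the same side of its bond to C6 as the forming double bond C8-C6.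

Where do the structures come from? The saddle point and the minima on both sides were optimised at B3LYP-D3(BJ)/def2-SVP, and every other level here is a single point on those geometries. What stays open? How high is the barrier at each level, what reaction energy does each level give, and how far does each barrier stand from the one at the geometry's own level?

From here on, unless the sentence names something else, read every energy as electronic energy at B3LYP-D3(BJ)/def2-SVP in the gas phase and every barrier as measured from the minimum at the reactant end of the path.

How high is the saddle point, then? The calculation finds a barrier of 15.2 kcal/mol in electronic energy above the minimum at the reactant end of the path at B3LYP-D3(BJ)/def2-SVP in the gas phase. Keep the functional, take another basis set, and you have a barrier of 13.7 kcal/mol in electronic energy above the minimum at the reactant end of the path at B3LYP-D3(BJ)/6-31G(d)//B3LYP-D3(BJ)/def2-SVP in the gas phase. Change the basis set again and the step shows a barrier of 10.4 kcal/mol in electronic energy above the minimum at the reactant end of the path at B3LYP-D3(BJ)/def2-TZVP//B3LYP-D3(BJ)/def2-SVP in the gas phase. Now go back to the basis set of the geometry and change the functional: that single point brings a barrier of 17.9 kcal/mol in electronic energy above the minimum at the reactant end of the path at PBE0-D3(BJ)/def2-SVP//B3LYP-D3(BJ)/def2-SVP in the gas phase. The remaining single point brings a barrier of 20.6 kcal/mol in electronic energy above the minimum at the reactant end of the path at ωB97M-V/def2-TZVP//B3LYP-D3(BJ)/def2-SVP in the gas phase.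

Now turn to the two ends of the path. How do the two minima stand against each other? The geometry's own level yields a reaction energy that comes to 1.8 kcal/mol in electronic energy between the minima at the two ends of the path at B3LYP-D3(BJ)/def2-SVP in the gas phase. Change the basis set and you have a reaction energy that comes to -1.9 kcal/mol in electronic energy between the minima at the two ends of the path at B3LYP-D3(BJ)/6-31G(d)//B3LYP-D3(BJ)/def2-SVP in the gas phase. Change it again and you have a reaction energy that comes to -11.0 kcal/mol in electronic energy between the minima at the two ends of the path at B3LYP-D3(BJ)/def2-TZVP//B3LYP-D3(BJ)/def2-SVP in the gas phase. The other functional brings a reaction energy that comes to 0.9 kcal/mol in electronic energy between the minima at the two ends of the path at PBE0-D3(BJ)/def2-SVP//B3LYP-D3(BJ)/def2-SVP in the gas phase. The remaining single point brings a reaction energy that comes to -5.9 kcal/mol in electronic energy between the minima at the two ends of the path at ωB97M-V/def2-TZVP//B3LYP-D3(BJ)/def2-SVP in the gas phase.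

Now set each barrier beside the one at the geometry's own level. Take the levels in the same order, and ask each time how large the shift is and which way it goes. Begin with the basis sets: going from B3LYP-D3(BJ)/def2-SVP to B3LYP-D3(BJ)/6-31G(d)//B3LYP-D3(BJ)/def2-SVP, in electronic energy in the gas phase, lowers the barrier, counted from the minimum at the reactant end of the path, by 1.5 kcal/mol. Then the second basis set: going from B3LYP-D3(BJ)/def2-SVP to B3LYP-D3(BJ)/def2-TZVP//B3LYP-D3(BJ)/def2-SVP, in electronic energy in the gas phase, lowers the barrier, counted from the minimum at the reactant end of the path, by 4.8 kcal/mol. Next comes the other functional: going from B3LYP-D3(BJ)/def2-SVP to PBE0-D3(BJ)/def2-SVP//B3LYP-D3(BJ)/def2-SVP, in electronic energy in the gas phase, raises the barrier, counted from the minimum at the reactant end of the path, by 2.7 kcal/mol. And for the remaining level, going from B3LYP-D3(BJ)/def2-SVP to ωB97M-V/def2-TZVP//B3LYP-D3(BJ)/def2-SVP, in electronic energy in the gas phase, raises the barrier, counted from the minimum at the reactant end of the path, by 5.4 kcal/mol.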